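The forecaster thought of a formyl shift on seeing `O=C[C:3]1([CH:6]=O)[CH2:4][CH2:7]1` go to `O=[CH:6][CH2:7][CH2:4][C+:3]=C[O-]`. The starting material is a three-membered ring whose carbon C3 carries two formyl groups, and C6 is the carbon of one of them. In the same step the ring bond C3-C7 breaks, the bond C6-C3 breaks, and a new bond C6-C7 forms. So the formyl group moves from C3 to its ring neighbour C7, and the reacting atoms C3, C6 and C7 make up a ring of three atoms on the way. In the product C3 is bonded only to C4 and to the carbon of the formyl group that stayed.

The forecaster reasoned that turning a carbon with four bonds into one with two neighbours should cost a great deal. It reasoned that opening the small ring would repay only part of that cost. The forecaster pictured the migrating formyl group in a bridged position between C3 and C7, with the ring bond between them expected to be largely gone by then. It thought that the two carbonyl groups would give some help, but it mistakenly held that nothing in the molecule could really take up charge (a formyl group can in fact take up negative charge on its oxygen). From this the forecaster concluded that the barrier should be high. It argued that a step so costly in energy should have a transition state that looks like the product. On the lengths, the forecaster expected the old bond from C6 to be stretched a good way at the saddle point, and it expected the new bond from C6 to be the tighter of the two.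

Now the calculation, geometry to begin with. It gives a C6-C3 distance of 1.49 Å at the reactant end of the path and a C3-C7 distance of 1.54 Å. The saddle point shows lengths of 1.59 Å for C6-C7 and 2.07 Å for C6-C3 and 1.89 Å for C3-C7 at the transition state. It has a single imaginary frequency of 242i cm-1, and the path runs in one stage. What moves in that mode? The calculation finds that of the stretching of the three forming and breaking bonds in the imaginary mode, C6-C3 makes up 67%.

How far has each bond gone? A word on the measures is needed here: bond orders are Wiberg bond orders in the IAO basis and charges are IAO charges, at B3LYP-D3(BJ)/def2-SVP. By these measures the calculation gives a bond order of 0.84 for C6-C7 at the transition state, and the bond order of C6-C3 at the transition state, 0.30, and that of C3-C7, 0.33, are about the same. Counted as progress, on average the three forming and breaking bonds stand at 73% of their change in bond order at the transition state. The calculation also gives a synchronicity of 0.92 at the transition state. The carbon that is left with two neighbours can be followed through its charge: the calculation has C3 with a charge of -0.11 e at the reactant end of the path and C3 with a charge of -0.04 e at the transition state.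

That leaves the question of how high the climb is. For the energies, the level is ωB97M-V/def2-TZVP//B3LYP-D3(BJ)/def2-SVP in the gas phase and the energies are given in electronic energy, unless something else is named; a barrier is counted from the minimum at the reactant end of the path. The calculation gives a barrier of 78.7 kcal/mol in electronic energy above the minimum at the reactant end of the path at ωB97M-V/def2-TZVP//B3LYP-D3(BJ)/def2-SVP in the gas phase. For the whole step it gives a reaction energy of 69.8 kcal/mol in electronic energy between the minima at the two ends of the path at ωB97M-V/def2-TZVP//B3LYP-D3(BJ)/def2-SVP in the gas phase. Other functionals were tried as a check, and on this one geometry the barrier in electronic energy above the minimum at the reactant end of the path in the gas phase comes to 79.8 kcal/mol at B3LYP-D3(BJ)/def2-SVP, 81.4 kcal/mol at M06-2X/def2-TZVP and 78.7 kcal/mol at ωB97M-V/def2-TZVP.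

The guesses can now be taken one at a time. On the height of the climb, the blind forecast of 55.0 kcal/mol for the barrier in electronic energy above the minimum at the reactant end of the path at ωB97M-V/def2-TZVP//B3LYP-D3(BJ)/def2-SVP in the gas phase came out 23.7 kcal/mol too low. On where the saddle point lies along the path, the blind forecast that the transition state would be late holds: the saddle point is late. On the new bond of the formyl carbon, the blind forecast of 1.95 Å for C6-C7 at the transition state came out 0.36 Å too long. On the old bond of the formyl carbon, the forecast of 2.10 Å for C6-C3 came out 0.03 Å too long, which counts as a hit.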